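What could the forecaster see, and what could it not? It saw the drawing and nothing of the calculation: no energy, no distance, no charge. The drawing is this: `O=[C:3]=[C:8](F)F.FC(F)(F)[C:7]#[CH:4]>>O=[C:3]1[C:8](F)(F)[CH:4]=[C:7]1C(F)(F)F`. As drawn, from left to right, this step is a [2+2] cycloaddition of a ketene with an alkyne to a cyclobutenone. Partner A is `O=[C:3]=[C:8](F)F`, which bears C3 and C8, and partner B is `[CH:4]#[C:7]C(F)(F)F`, which bears C4 and C7.

Read off the structures, C3 carries the oxygen and C8 carries two fluorines. C7 carries the trifluoromethyl group and C4 carries a hydrogen. The bonds that must form are C8-C4 and C3-C7. The product as drawn holds a four-membered ring.

From these structures the forecaster reasoned that the central ketene carbon C3 would engage first. It thought that the cumulated carbonyl made C3 electrophilic. It expected C3-C7 to be an advanced forming bond at the saddle point, while C8-C4 should remain long. The forecaster assumed that C8-C4 would close only once the other bond was largely made. The forecaster concluded that one bond advanced and the other lagging would make the transition state central. The forecaster judged both partners electron-poor, so it expected a mismatched pairing and a costly ring closure.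

What has to be known next is where the atoms stand at the saddle point. The optimised structure has C3-C7 measuring 1.98 Å at the transition state. The forecast of 1.85 Å for C3-C7 came out 0.13 Å too short, which counts as a hit. And the other new bond? The same structure has C8-C4 measuring 2.83 Å. The forecast of 2.60 Å for C8-C4 came out 0.23 Å too short. For a yardstick, the ring carries C3-C7 measuring 1.51 Å at the product end of the path and C8-C4 measuring 1.52 Å.

Distances leave a further question: how much bond does each contact carry? Charges are IAO charges and bond orders are Wiberg bond orders in the IAO basis, at B3LYP-D3(BJ)/def2-SVP. The saddle point carries C3-C7 with a bond order of 0.33 at the transition state and C8-C4 with a bond order of 0.11. The bonds inside the partners show C8-C3 with a bond order of 1.44 and C7-C4 with a bond order of 2.51. As a share of the whole change, C3-C7 has made 33% of its change in bond order, and C8-C4 has made 12% of its change in bond order. The two forming bonds have made 22% of their change in bond order on average. On where the saddle point lies along the path, the blind forecast that the transition state would be central does not hold: the transition state is early.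

How many stages does that path have? The path runs in two stages through a single transition state, with no minimum between them. And the sequence? Along the path C3-C7 changes before C8-C4, with a synchronicity of 0.52 at the transition state. Has charge moved between the partners? Partner A has taken up 0.12 e of charge at the transition state, and partner B has given up 0.12 e of charge at the transition state.

What remains is the price of all this. Unless something else is named, an energy here is a free energy (low modes after Grimme, 1 atm) at ωB97M-V/def2-TZVP on geometries from B3LYP-D3(BJ)/def2-SVP in the gas phase, and a barrier is counted from the complex of the two partners. Reaching the saddle-point shapes has its cost: the electronic distortion energy of partner B at B3LYP-D3(BJ)/def2-SVP in the gas phase, 3.9 kcal/mol, is smaller than that of partner A, 12.9 kcal/mol. Against that stands an electronic interaction energy of -9.4 kcal/mol between the two distorted partners at the transition state at B3LYP-D3(BJ)/def2-SVP in the gas phase. The whole step comes with a -64.6 kcal/mol reaction energy in free energy (low modes after Grimme, 1 atm) between the minima at the two ends of the path at ωB97M-V/def2-TZVP//B3LYP-D3(BJ)/def2-SVP in the gas phase. How high is the climb from the complex? On the geometries optimised at B3LYP-D3(BJ)/def2-SVP, the saddle point's and those of the minima on both sides, the barrier in free energy (low modes after Grimme, 1 atm) above the complex of the two partners in the gas phase comes to 13.3 kcal/mol at B3LYP-D3(BJ)/def2-SVP, 16.8 kcal/mol at M06-2X/def2-TZVP, 11.2 kcal/mol at PBE0-D3(BJ)/def2-SVP, 16.2 kcal/mol at ωB97X-D/def2-SVP and 16.9 kcal/mol at ωB97M-V/def2-TZVP. The blind forecast of 36.0 kcal/mol for the barrier in free energy (low modes after Grimme, 1 atm) above the complex of the two partners at ωB97M-V/def2-TZVP//B3LYP-D3(BJ)/def2-SVP in the gas phase came out 19.1 kcal/mol too high.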